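Look at the two molecules as they are drawn. The diene is `CC(=O)O[C:8]([CH:6]=[CH2:1])=[CH2:4]`: C1 and C4 are its two methylene ends, C6 carries one hydrogen, and C8 carries the acetoxy group through oxygen. Its partner is `N#C/[CH:3]=[CH:9]/Cl`: a cyano group sits on C3, a chlorine sits on C9, and the two stand trans across the double bond.

What has to happen to reach `CC(=O)O[C:8]1=[CH:6][CH2:1][C@H:3](C#N)[C@@H:9](Cl)[CH2:4]1`? Two bonds form. C1-C3 closes on the side of the cyano group, and C4-C9 closes on the side of the chlorine. C1-C6 drops to a single bond. C8-C4 drops to a single bond, and C3-C9 drops to a single bond. C6-C8 rises to a double bond, with the acetoxy group still on C8. The product is a six-membered carbocycle with the cyano group and the chlorine on neighbouring carbons.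

At the saddle point the reacting atoms form a ring of six atoms, and the approach is endo. That saddle point and the minima on both sides were optimised at B3LYP-D3(BJ)/def2-SVP; every other level you will hear about is a single point on those geometries.

How high is the barrier, and how does the number depend on the level you name with it? A convention comes before any energy: what follows is electronic energy at B3LYP-D3(BJ)/def2-SVP in the gas phase wherever nothing else is named, with each barrier counted from the separated molecules. For the geometry's own level, the calculation finds a barrier in electronic energy above the separated molecules at B3LYP-D3(BJ)/def2-SVP in the gas phase that comes to 11.7 kcal/mol. Across the step you get a reaction energy of -48.3 kcal/mol in electronic energy between the separate, relaxed molecules of the two sides at B3LYP-D3(BJ)/def2-SVP in the gas phase.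

Now keep the name of the functional and change the basis set. What does that do here? Going from B3LYP-D3(BJ)/def2-SVP to B3LYP-D3(BJ)/def2-TZVP//B3LYP-D3(BJ)/def2-SVP, in electronic energy in the gas phase, raises the barrier, counted from the separated molecules, by 3.7 kcal/mol. The result is a barrier in electronic energy above the separated molecules at B3LYP-D3(BJ)/def2-TZVP//B3LYP-D3(BJ)/def2-SVP in the gas phase that comes to 15.3 kcal/mol, and beside it stands a reaction energy of -41.0 kcal/mol in electronic energy between the separate, relaxed molecules of the two sides at B3LYP-D3(BJ)/def2-TZVP//B3LYP-D3(BJ)/def2-SVP in the gas phase.

Next in line are the two levels with the second functional. You begin with a barrier in electronic energy above the separated molecules at PBE0-D3(BJ)/def2-SVP//B3LYP-D3(BJ)/def2-SVP in the gas phase that comes to 10.1 kcal/mol. Against the geometry's own level, going from B3LYP-D3(BJ)/def2-SVP to PBE0-D3(BJ)/def2-SVP//B3LYP-D3(BJ)/def2-SVP, in electronic energy in the gas phase, lowers the barrier, counted from the separated molecules, by 1.5 kcal/mol. With the other basis set, on the same geometries, you meet a barrier in electronic energy above the separated molecules at PBE0-D3(BJ)/def2-TZVP//B3LYP-D3(BJ)/def2-SVP in the gas phase that comes to 12.9 kcal/mol. Here going from B3LYP-D3(BJ)/def2-SVP to PBE0-D3(BJ)/def2-TZVP//B3LYP-D3(BJ)/def2-SVP, in electronic energy in the gas phase, raises the barrier, counted from the separated molecules, by 1.2 kcal/mol.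

Two levels remain. What do they say of this saddle point? Going from B3LYP-D3(BJ)/def2-SVP to ωB97X-D/def2-SVP//B3LYP-D3(BJ)/def2-SVP, in electronic energy in the gas phase, raises the barrier, counted from the separated molecules, by 4.5 kcal/mol. Going from B3LYP-D3(BJ)/def2-SVP to ωB97M-V/def2-TZVP//B3LYP-D3(BJ)/def2-SVP, in electronic energy in the gas phase, raises the barrier, counted from the separated molecules, by 6.1 kcal/mol. Outside that comparison, ωB97M-V/def2-TZVP, which benchmarks usually find more accurate, gives this step a barrier of 17.8 kcal/mol and a reaction energy of -49.9 kcal/mol on the same geometries.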